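Someone planning this step from the drawing alone would have the structures and the bonds that change, and would have no computed number at all. The reaction as drawn is `C/[N+:5]([CH2-:9])=[CH:4]\C.C[C:2](CC#N)=[CH2:1]>>C[N:5]1[CH2:9][C@@:2](C)(CC#N)[CH2:1][C@H:4]1C`. The step drawn here, read from left to right, is a 1,3-dipolar cycloaddition of an azomethine ylide to an alkene. Partner A is `[CH2-:9]/[N+:5](C)=[CH:4]/C`, which bears C4, N5 and C9, and partner B is `[CH2:1]=[C:2](C)CC#N`, which bears C1 and C2.

Start with what the drawing shows. In partner A, N5 stands between C4 and C9, and both N5 and C4 carry a methyl group. In partner B, C1 is a terminal methylene joined by a double bond to C2, and C2 bears a methyl group and a cyanomethyl group. C4-C1 and C9-C2 are the two new bonds. C4-N5 drops to a single bond, and C1-C2 drops to a single bond. The product is a five-membered ring holding one nitrogen.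

The forecaster reasoned that the cyano group stood one carbon away from the double bond and could not conjugate with it. The forecaster judged the methyl group on C2 to be mildly electron-donating. It concluded that partner A would be meeting an essentially alkyl-substituted alkene, and it expected this to push the barrier upward. It reasoned that bringing two molecules together would add a further cost in free energy. The forecaster pictured C1 as an open terminal methylene that C4 could approach closely. C9 was expected to stay further from C2, since C2 carries two substituents and must become a fully substituted carbon. The forecaster concluded that C4-C1 would be the shorter of the two forming bonds. A strongly exergonic step was expected, with two new single bonds paid for by one double bond and the ylide. It reasoned that such a step should have an early transition state with both forming bonds still stretched.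

Now the calculation, beginning with the saddle point itself. The optimised transition state has a single imaginary frequency of 230i cm-1. How close have the reacting carbons come? The structure has C4-C1 measuring 2.48 Å at the transition state. The forecast of 2.20 Å for C4-C1 turned out 0.28 Å too short. And on the other side of partner A? The same structure has C9-C2 measuring 2.56 Å. The forecast of 2.50 Å for C9-C2 turned out 0.06 Å too short, which counts as a hit. C4-C1 at the transition state, 2.48 Å, is shorter than C9-C2, 2.56 Å. Once the ring is closed, the path ends with C4-C1 measuring 1.54 Å at the product end of the path and C9-C2 measuring 1.58 Å.

The bond orders are of Wiberg's kind, in the IAO basis and the charges are IAO charges, at B3LYP-D3(BJ)/def2-SVP. How far have the bonds got by the saddle point? The computed structure has a bond order of 0.23 for C4-C1 at the transition state and a bond order of 0.21 for C9-C2. The bonds drawn double in the reactants carry a bond order of 1.35 for C4-N5 and a bond order of 1.67 for C1-C2. C4-C1 stands at 23% of its change in bond order, and C9-C2 stands at 22% of its change in bond order. C4-C1 and C9-C2 are about equally far along at the transition state. As for the look of the saddle point, the blind forecast that the transition state would be early holds: this is an early transition state. In the motion across the saddle, C4-C1 makes up 46% of the stretching of the two forming bonds in the imaginary mode, and C9-C2 makes up 54% of the stretching of the two forming bonds in the imaginary mode.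

Which way does charge go? Partner A has given up 0.15 e of charge at the transition state, and partner B has taken up 0.15 e of charge at the transition state. The path has -0.44 e on C9 at the reactant end of the path and -0.34 e on C9 at the transition state. The frontier orbitals of the separate partners come next. The calculation places the HOMO of partner A at -3.9 eV at B3LYP-D3(BJ)/def2-SVP and the LUMO of partner B at -0.1 eV at B3LYP-D3(BJ)/def2-SVP. The gap from the HOMO of partner A to the LUMO of partner B at B3LYP-D3(BJ)/def2-SVP, 3.8 eV, is smaller than the gap from the HOMO of partner B to the LUMO of partner A at B3LYP-D3(BJ)/def2-SVP, 7.5 eV.

That leaves the energies. Here the level is ωB97M-V/def2-TZVP//B3LYP-D3(BJ)/def2-SVP in the gas phase, energies are told in free energy (harmonic, 1 atm) and a barrier is measured from the separated molecules, save where something else is named. The electronic distortion energy of partner A at B3LYP-D3(BJ)/def2-SVP in the gas phase, 4.5 kcal/mol, and that of partner B, 5.4 kcal/mol, are about the same. The computed saddle point also has an electronic interaction energy of -17.8 kcal/mol between the two distorted partners at the transition state at B3LYP-D3(BJ)/def2-SVP in the gas phase. Over the whole step the calculation arrives at a reaction energy that comes to -58.1 kcal/mol in free energy (harmonic, 1 atm) between the separate, relaxed molecules of the two sides at ωB97M-V/def2-TZVP//B3LYP-D3(BJ)/def2-SVP in the gas phase. Reaching the saddle point takes a barrier that comes to 11.5 kcal/mol in free energy (harmonic, 1 atm) above the separated molecules at ωB97M-V/def2-TZVP//B3LYP-D3(BJ)/def2-SVP in the gas phase. The blind forecast of 24.0 kcal/mol for the barrier in free energy (harmonic, 1 atm) above the separated molecules at ωB97M-V/def2-TZVP//B3LYP-D3(BJ)/def2-SVP in the gas phase turned out 12.5 kcal/mol too high.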